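`C[c:8]1[cH:3][cH:9]c(=O)o[cH:5]1.c1ccc([C:6]#[CH:4])nc1>>C[C:8]1=[CH:3][C@H:9]2C(=O)O[C@@H:5]1[CH:4]=[C:6]2c1ccccn1`

`C[c:8]1[cH:3][cH:9]c(=O)o[cH:5]1.CC(C)(C)[C:6]#[CH:4]>>CC(C)(C)[C:6]1=[CH:4][C@H:5]2OC(=O)[C@@H:9]1[CH:3]=[C:8]2C`

Read from left to right, both reactions drawn here are of one class: each is a Diels-Alder reaction of a 2-pyrone with an alkyne.

The single change between the two structures is the group on the alkyne: a 2-pyridyl ring, bonded through the ring carbon next to its nitrogen, in the 2-pyridyl member, and a tert-butyl group in the tert-butyl member. This group stands on C6, an atom that gains a bond in the reaction; the other alkyne carbon, C4, carries hydrogen. The pyrone is the same in both members. It is a six-membered ring containing one ring oxygen and one carbonyl carbon. Its ring runs from C8, which bears a methyl group, to C3 and C9, then to the carbonyl carbon, the ring oxygen and C5, which is bonded to C8.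

In both reactions, C9-C6 forms and C5-C4 forms, and no bond breaks as drawn. Within the former pyrone ring, C9-C3 drops to a single bond, C8-C5 drops to a single bond and C3-C8 rises to a double bond. C6-C4 drops to a double bond. Each product is a bicyclic lactone with C9 and C5 as its bridgeheads. Three bridges of two atoms join them: the carbonyl carbon with the ring oxygen, the C3-C8 double bond, and the C6-C4 double bond. The varied group stays on C6, and the methyl group stays on C8.

A barrier means, for both members, the height above the separated molecules; one set of geometries, from B3LYP-D3(BJ)/def2-SVP, serves both kinds of energy, and the harmonic frequencies come from there too; at 1.0 kcal/mol or less a gap counts as too close to call; the barriers are given at B3LYP-D3(BJ)/def2-SVP, in the gas phase, all of them; 298.15 K and 1 atm, ideal gas, are the conditions of the free energies; the free energy, unlike the electronic energy, counts that two separate molecules give up free motion to reach one saddle point.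

The 2-pyridyl member comes to a barrier of 15.3 kcal/mol in electronic energy, the tert-butyl member to one of 18.5 kcal/mol; the gap is 3.2 kcal/mol, and the lower barrier is the 2-pyridyl member's.

In free energy one finds a barrier of 27.9 kcal/mol for the 2-pyridyl member and of 31.4 kcal/mol for the tert-butyl member, a gap of 3.5 kcal/mol with the 2-pyridyl member as the lower.

The barriers move by +12.6 kcal/mol for the 2-pyridyl member and by +12.9 kcal/mol for the tert-butyl member between electronic energy and free energy: the gap (the tert-butyl member's barrier less the 2-pyridyl member's) goes from +3.2 kcal/mol to +3.5 kcal/mol and so moves by 0.3 kcal/mol.

With 533 pairs of 315 reactions of this class counted, the median size of a barrier's move is 13.3 kcal/mol, that of a gap's move 0.6 kcal/mol; 1.9 kcal/mol or less is the move of eight gaps in ten; where the gap is called in electronic energy, in 344 pairs, the order holds in free energy in 265, turns in 4 and is too close to call in 75; the count takes in this pair too.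

Should a further pair of this class come up, the gap in free energy is usually found within 1.9 kcal/mol of the gap in electronic energy; a single barrier is another matter: its median move, 13.3 kcal/mol, is at least twice the gap's, 0.6 kcal/mol; how true the harmonic treatment is lies outside these numbers.

With 0.3 kcal/mol, the move of this pair's gap lies within the allowance of 1.9 kcal/mol; the order of the two holds, with the 2-pyridyl member the lower in electronic energy as in free energy.

How often such an estimate holds was counted on some computed cases of the class; for further cases it may hold less often.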